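Take `CC(=O)c1cc[c:5](-[c:3]2[n:8][o:7][c:2](=O)[o:4]2)o1>>CC(=O)c1cc[c:5]([N:8]=[C:3]=[O:4])o1.O=[C:2]=[O:7]` and start with the bonds that have to be made and broken: C5-N8 forms, while C5-C3, N8-O7 and C2-O4 break. That is one bond to make and three to break. As drawn, from left to right, this step is a loss of carbon dioxide from a dioxazolone to an isocyanate (the Lossen type).

Read the left side with me. The labelled ring is five-membered: C3, N8, O7, C2 and O4 in turn, and C2 also bears a carbonyl oxygen. C3 is the ring atom joined to C5. C5 belongs to the furan ring, which carries an acetyl group on the other carbon next to its ring oxygen.

Now the right side. C5 carries N8, and N8, C3 and O4 make up the isocyanate group. C2 has left with O7 and its carbonyl oxygen as carbon dioxide. C3-O4 rises to a double bond, and O7-C2 rises to a double bond as well. You can see that N8 keeps C3 as a neighbour and gains C5, while C3 gives up C5. What is open is how high the path climbs, where its top lies and in what sequence these bonds move; we take each question when the path reaches it.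

Two conventions before you walk along the path. Bond orders are Wiberg bond orders in the IAO basis. For the numbers, energies are given in electronic energy at B3LYP-D3(BJ)/def2-SVP in the gas phase, unless something else is named, and a barrier is counted from the minimum at the reactant end of the path.

Start with the ring, at C2-O4 and N8-O7, and keep C5-N8 and C5-C3 in view. 26% into the stretch of the path in which the bonds change, the electronic energy at B3LYP-D3(BJ)/def2-SVP in the gas phase stands at 37.5 kcal/mol above the minimum at the reactant end of the path; C5-N8 is 2.20 Å long (bond order 0.09), C5-C3 is 1.49 Å long (0.93), N8-O7 is 1.77 Å long (0.58), C2-O4 is 1.95 Å long (0.36).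

Where does the transition state lie? The transition state comes at 35% of the stretch of the path in which the bonds change, and judged by how far the bond changes have come, the transition state is central.

How high is it? The climb comes out as a 40.2 kcal/mol barrier in electronic energy above the minimum at the reactant end of the path at B3LYP-D3(BJ)/def2-SVP in the gas phase. Beside it stands a 43.2 kcal/mol barrier in electronic energy above the minimum at the reactant end of the path at ωB97M-V/def2-TZVP//B3LYP-D3(BJ)/def2-SVP in the gas phase.

How do the bonds stand against one another at the transition state? At the transition state, C5-N8 is less advanced than N8-O7, and C2-O4 is further along than C5-C3 at the transition state. C5-C3 and C5-N8 are about equally far along at the transition state.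

And do the bonds change together or one after the other? Along the path N8-O7 changes before C5-N8, and along the path C2-O4 changes before C5-C3. Along the path the bonds change in one stage.

Now look at C5 and its two neighbours, N8 and C3. 97% into the stretch of the path in which the bonds change, the electronic energy at B3LYP-D3(BJ)/def2-SVP in the gas phase stands at 18.5 kcal/mol below the minimum at the reactant end of the path; C5-N8 is 1.41 Å long (bond order 0.97), C5-C3 is 1.99 Å long (0.10), N8-O7 is 2.69 Å long (0.00), C2-O4 is 2.57 Å long (0.01). At 97% of that stretch the path is not yet at its end: the energy there lies 31.0 kcal/mol above the minimum at the product end of the path. The calculation gives a reaction energy in electronic energy between the minima at the two ends of the path at B3LYP-D3(BJ)/def2-SVP in the gas phase that comes to -49.5 kcal/mol.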